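Where on its path does the saddle point lie in this step, `CCO[C:1]1=[CH:5][C@@H:9](c2ccccc2)[S:4](=O)(=O)[CH2:6]1>>CCO[C:1](/[CH:5]=[CH:9]/c1ccccc1)=[CH2:6].O=[S:4]=O`, and how does that go with other steps of its kind?

Let us begin with the bonds, reading both sides of the arrow atom by atom. C9-S4 breaks and C6-S4 breaks, and these are the two bonds that go outright. Nothing new is joined between atoms that were apart: the other three changes run along the chain of four carbons that is already there, C6, C1, C5 and C9. C9-C5 rises to a double bond, C1-C6 rises to a double bond, and C5-C1 drops to a single bond.

As drawn, from left to right, this step is a cheletropic loss of sulfur dioxide from a 3-sulfolene to a diene.

Now look at what sits on these atoms. The reactant holds a ring of five atoms: C1, C5, C9, S4 and C6, in that order around it. S4 is the one sulfur of the molecule, bonded to C9 and C6 and double-bonded to two oxygen atoms. C1 and C5 share the one carbon-carbon double bond of the ring. C1 bears an ethoxy group, joined through its oxygen, and C5 carries a single hydrogen. C9 carries a phenyl group and one hydrogen, and it is a stereocentre as drawn. C6 is a methylene group lying between C1 and S4.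

The two bonds to S4 therefore start from two different carbons: C9 bears the phenyl group, and C6 bears hydrogens alone. The ethoxy group on C1 stands next to C6.

On the right of the arrow there are two molecules. One is sulfur dioxide, which is S4 with its two oxygen atoms. The other is the open chain. C6 is now a methylene end, double-bonded to C1. C1 still bears the ethoxy group and is single-bonded to C5. C5 is double-bonded to C9, and C9 still bears the phenyl group, with the stereocentre gone. The ethoxy group thus sits on an inner carbon of the diene, and the phenyl group on an end carbon.

Where, then, between the reactant and these two products does the saddle point stand?

A bond's progress is the share made of its change in Wiberg bond order from end to end of the path; the energies, electronic, in the gas phase, at B3LYP-D3(BJ)/def2-SVP, count from the minimum at the reactant end of the path.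

12.4 kcal/mol is the barrier, -6.1 kcal/mol the reaction energy.

The saddle point in numbers: C9-S4 2.41 Å (bond order 0.29) and C6-S4 2.01 Å (bond order 0.57).

43%: so far, on the mean, the two breaking bonds have come at the saddle point; over 408 steps of the class, computed alike, the median is 54%, and the middle eight tenths run from 50% to 58%: this step lies under the lower end of that span.

Of these steps the half with a reaction energy of +1.1 kcal/mol or under has its saddle points at a median of 54%, the other half at 55%: within a point of each other: in this class the two halves do not part; this step is of the half with the lower reaction energies.

Taken class by class, 87 classes computed alike: the classes' saddle points lie at a median of 27% in the third with the most downhill median reaction energies (-107.9 kcal/mol to -31.5 kcal/mol), 39% in the middle third, 51% in the third at the uphill end (-9.5 kcal/mol to +39.7 kcal/mol); this step's class, at +1.1 kcal/mol, belongs to the last third; for related steps textbooks know this direction, the more downhill the earlier the saddle point, as the Hammond postulate.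

In this step's class the bonds have come within 4 points of the class's median in eight of ten or more of the steps: so much to allow for on a next step of the class. With the geometries unchanged, a better level, ωB97M-V/def2-TZVP, gives this step a barrier of 25.7 kcal/mol and a reaction energy of +8.0 kcal/mol. In electronic energy the step is therefore uphill, not downhill. At ωB97M-V/def2-TZVP the median reaction energy for this step's class would be about +14 kcal/mol in place of +1.1 kcal/mol.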